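Which bonds have to be made, and which have to lose order, in `Cl[C:5]#[N+:9][O-:2].FC(F)(F)/[N:8]=[CH:7]/c1ccccc1>>FC(F)(F)[N:8]1[C:5](Cl)=[N:9][O:2][C@@H:7]1c1ccccc1`? The step drawn here, read from left to right, is a 1,3-dipolar cycloaddition of a nitrile oxide to an imine. Two bonds form: C5-N8 and O2-C7. C5-N9, drawn as a triple bond, drops to a double bond. N8-C7 drops to a single bond. O2-N9 is drawn as a single bond on both sides of the arrow.

What does the nitrile oxide bring to these bonds? In `[O-:2][N+:9]#[C:5]Cl` a chain of three atoms runs from C5 through N9 to O2. C5 carries a chlorine atom as its one substituent. N9 bears the formal positive charge and O2 the formal negative charge.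

What does the imine bring? In `FC(F)(F)/[N:8]=[CH:7]/c1ccccc1` the double bond joins N8 to C7. N8 carries a trifluoromethyl group. C7 carries a phenyl ring and one hydrogen.

Which atoms of the two molecules are joined? The two ends of the chain, C5 and O2, are the atoms that take new partners. C5 is joined to the imine nitrogen N8, and O2 to the imine carbon C7. At the saddle point the reacting atoms C5, N9, O2, C7 and N8 form a ring of five atoms.

What is new in the product? `FC(F)(F)[N:8]1[C:5](Cl)=[N:9][O:2][C@@H:7]1c1ccccc1` holds a new ring of five atoms, three of them heteroatoms, and it carries no formal charges. C7 is now a stereocentre, bearing the phenyl ring, one hydrogen, O2 and N8. The chlorine atom stays on C5, and the trifluoromethyl group stays on N8.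

On geometries from B3LYP-D3(BJ)/def2-SVP throughout: electronic energies in the gas phase, with barriers from the separated molecules. This step's barrier reads 11.6 kcal/mol at M06-2X/def2-TZVP and 8.0 kcal/mol at ωB97M-V/def2-TZVP, a move by -3.6 kcal/mol. Over 50 steps of the class, computed alike, that change has a median of -2.6 kcal/mol; its middle eight tenths run from -3.4 kcal/mol to -1.6 kcal/mol: this step lies under the lower end of that span. The barrier at M06-2X/def2-TZVP with the class's median added came within 1.0 kcal/mol of the barrier at ωB97M-V/def2-TZVP in eight of ten or more of these steps: allow for as much on a next step of the class. This step's own sum, 9.0 kcal/mol, misses its barrier at ωB97M-V/def2-TZVP by 1.0 kcal/mol: within the allowance; that allowance is the span's longer side: a step can lie beyond the nearer end of the span and within the allowance; without the median added the miss is 3.6 kcal/mol; this step is itself among the 50 steps counted.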